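Let us put both on the board: `[H]/N=C/[C:4](=[N:5]/[N:6]=[N:9]\[H])[OH:3]>>[H]/N=C/[C:4](/[N:5]=[N:6]\[NH2:9])=[O:3]`, and beside it `C[NH:13][N+:10](=O)[C:1]#[C-:2]>>C[NH:13][C:2]#[C:1][N:10]=O`. Of the first reaction, where a hydrogen travels from an oxygen to the end of a chain of nitrogens, and the second reaction, where a methylamino group travels from a nitrogen to the end carbon of a triple bond, which has the higher barrier, and how far apart do the two stand in electronic energy and in free energy?

We begin with the first reaction and walk along its reactant. At one end sits an imine: a carbon that carries a hydrogen and is doubly bonded to a nitrogen that carries another. The imine carbon is joined to C4. C4 holds a hydroxyl group, which is O3 with H3 on it, and it has a double bond to N5. From N5 a line of nitrogens runs on: a single bond to N6, then a double bond from N6 to N9, and N9 carries a hydrogen of its own. That makes three nitrogens in a row, and the drawing has formal charges on neither side.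

What has to happen? H3 leaves O3 and lands on N9. N9-H3 forms and O3-H3 breaks. The atoms in between shift their double bonds along the line. C4-O3 rises to a double bond, C4-N5 drops to a single bond, N5-N6 rises to a double bond, and N6-N9 drops to a single bond. Counting round from H3 through O3, C4, N5, N6 and N9 and back to H3, we see that the reacting atoms form a ring of six atoms at the transition state. At the end the hydroxyl group is gone and C4 is a carbonyl carbon. The double bond within the nitrogen line now stands between N5 and N6, and N9 has become an amino end. The imine stands unchanged at the other end of the molecule.

Now the second reaction. N13 carries a methyl group and a hydrogen, and it is joined to N10. N10 carries a doubly bonded oxygen and a formal plus charge, and it is joined to C1. C1 is triply bonded to C2, and C2, at the end of the molecule, carries a formal minus charge. Here N13-C2 forms and N13-N10 breaks. The methylamino group leaves N10 and comes to rest on C2, at the other end of the triple bond. The lines between C1 and C2 and between C1 and N10 look the same on both sides of the drawing. The reacting atoms N13, N10, C1 and C2 form a ring of four atoms at the transition state. At the end N10 and its oxygen make a nitroso group on C1, N13 is an amine nitrogen on C2, and both formal charges are gone. The hydrogens sit on the methyl group and on N13, and each stays where it is.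

Now we set the two drawings next to each other. Each has one bond that forms and one that breaks, and each carries something from one end of a chain of atoms to the other. What travels differs: a lone hydrogen in the first reaction, a nitrogen with its methyl group in the second. The rings differ in size, six atoms against four. The reacting atoms differ too: an oxygen, a carbon and three nitrogens beside the hydrogen in the first reaction, two nitrogens and two carbons in the second. The first reactant is free of formal charges, and the second carries a pair. Side by side on the board, in the first reaction a hydrogen is among the atoms whose bonds form or break, in the second reaction none is; both start from one molecule and end as one; the two are paired because their electronic barriers lie within 5.0 kcal/mol, their heavy atoms within three, they share no molecule and are not of one class.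

All barriers here stand at ωB97M-V/def2-TZVP on geometries from B3LYP-D3(BJ)/def2-SVP in the gas phase; each barrier is counted from the minimum at the reactant end of the path. Temperature 298.15 K; zero-point and thermal terms from a frequency calculation at B3LYP-D3(BJ)/def2-SVP. The first reaction's barrier in kcal/mol: electronic energy 46.9; with zero-point energy 43.6; enthalpy 43.2; free energy (harmonic, 1 atm) 44.0; free energy (low modes after Grimme, 1 M) 44.0. For the second reaction, in kcal/mol: 43.6 in electronic energy, 42.3 with zero-point energy, 41.6 as an enthalpy, 43.4 as a free energy (harmonic, 1 atm), 43.1 as a free energy (low modes after Grimme, 1 M). Moving the standard state from 1 atm to 1 M leaves both free-energy barriers as they are: in each reaction one species goes in and one saddle point comes out. What is left of the last step once the standard state is set aside, 0.0 in the first reaction and -0.3 kcal/mol in the second, is the low modes' treatment after Grimme.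

The first reaction's barrier is the higher by 3.3 kcal/mol in electronic energy; in free energy (low modes after Grimme, 1 M) no more than 1.0 kcal/mol lies between the two. Step by step, the first reaction's barrier less the second's changes by -2.0 with zero-point energy, by +0.3 on the way to enthalpy, by -1.0 on the way to free energy and by +0.3 kcal/mol in the last step: together -2.4 kcal/mol, from +3.3 kcal/mol in electronic energy to +0.9 kcal/mol in free energy (low modes after Grimme, 1 M); a plus raises the first reaction's barrier against the second's. No other step moves the gap as far as zero-point energy does; among pairs of this kind (a hydrogen at the changing bonds in one reaction alone; both from one molecule to one) chosen as this one is, computed alike, in which one step leads at all, it is that step in 74 of every 100. With zero-point energy the first reaction's barrier changes by -3.3 and the second reaction's by -1.3 kcal/mol: the lower step is the first reaction's.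

O3-H3 is the hydroxyl bond on C4, at the opposite end of the reacting chain from N9. Before anything changes the first reaction has four bonds to hydrogen as drawn, the second four. Above 2,500 cm-1 the first reaction has four modes in the reactant and three at the saddle point, the second four and four; in both the first count equals the number of bonds to hydrogen atoms; O3-H3, the one bond to hydrogen that breaks in the first reaction, stands beside one such mode that is missing at its saddle point; the second reaction has no bond to hydrogen that breaks and keeps every such mode. The modes above 2,500 cm-1 move the first reaction's barrier by -5.0 and the second's by -0.1 kcal/mol: the first reaction's part is the lower; all other modes together move the first's by +1.7 and the second's by -1.2 kcal/mol. In this pair, as in 79 of 100 of its kind, the lower zero-point step is that of the reaction with a hydrogen among the atoms whose bonds form or break; here every pair of the kind is counted, whichever step leads, and only the two zero-point steps are compared. The modes above 2,500 cm-1 are the stretches of the bonds to hydrogen; in the first reaction the hydrogen whose bond breaks has no such stretch at the saddle point, and that stretch's zero-point energy comes off the barrier; of the gap of 4.9 kcal/mol that the modes above 2,500 cm-1 put between the two zero-point steps, all other modes together close 2.9 kcal/mol again.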